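Which bonds change in the step `C[C:3](=O)[O:4]/[CH:7]=[CH:6]\[C:1](c1cccc(Cl)c1)=[O:5]>>C[C:3](=O)[O:5]/[C:1](c1cccc(Cl)c1)=[CH:6]\[CH:7]=[O:4]`, how far is its barrier corrected, and what margin belongs to a further reaction of its class?

O5-C3 has to form and O4-C3 has to break. The step drawn here, read from left to right, is a 1,5-shift of an acyl group between the two oxygens of an enol ester of a 1,3-dicarbonyl compound.

The reactant carries an acetyl group whose carbonyl carbon is C3: C3 bears a methyl group and a doubly bonded oxygen atom, and its remaining single bond goes to O4. O4 is the ester oxygen and links C3 to C7. C7 carries one hydrogen and is double-bonded to C6, which carries one hydrogen as well. C6 is singly bonded to C1, a ketone carbon that bears O5 as its carbonyl oxygen and a chlorophenyl ring, in which the chlorine atom stands meta to the ring carbon bonded to C1. As drawn, O4 and C1 stand cis across the C6-C7 double bond. The chain O5, C1, C6, C7, O4 joins the two oxygens, and C3 is bonded at its O4 end.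

Reactant and product are isomers, and no other molecule enters the drawn step. O4-C3 breaks and O5-C3 is the new bond. Along the chain, double and single bonds trade places: C1-C6 rises to a double bond, C6-C7 drops to a single bond, C7-O4 rises to a double bond, and O5-C1 drops to a single bond. The methyl group, the doubly bonded oxygen on C3 and the chlorophenyl ring keep their bonds throughout.

The product, `C[C:3](=O)[O:5]/[C:1](=[CH:6]\[CH:7]=[O:4])c1cccc(Cl)c1`, has O5 as its ester oxygen, linking C3 to C1. C1 now bears O5, the chlorophenyl ring and the double bond to C6, and C7 is an aldehyde carbon with O4 as its carbonyl oxygen. As drawn, O5 and C7 stand cis across the C1-C6 double bond.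

Both barriers count from the reactant at its lowest located minimum, at B3LYP-D3(BJ)/def2-SVP, with geometries and harmonic frequencies of that level, as an ideal gas at 298.15 K and 1 atm; in this class one molecule passes through the saddle point. Added here are the changes in zero-point energy and thermal enthalpy and the entropy term, which is minus the temperature times the change in entropy. The barrier goes from 14.5 kcal/mol in electronic energy to 15.0 kcal/mol in free energy: by +0.5 kcal/mol. The entropy term alone comes to +1.7 kcal/mol: a single molecule keeps its translation and nearly all its rotation on the way to the saddle point. 213 reactions of the class are counted: their median correction is +0.7 kcal/mol, and four of five run from -0.2 kcal/mol to +1.6 kcal/mol; here it lies inside that range. Among these reactions a correction of +0.7 kcal/mol brought the electronic barrier to the one in free energy, within a margin of 0.9 kcal/mol, in at least four cases in five. 14.5 kcal/mol plus 0.7 kcal/mol makes 15.2 kcal/mol; computed: 15.0 kcal/mol; the gap, 0.2 kcal/mol, lies inside the margin.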